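Start with what is drawn. The diene partner `CC(=O)N[c:5]1o[cH:7][cH:2][cH:4]1` is a furan, a five-membered ring with one oxygen, and it carries an acetamido group on C5, the ring carbon next to that oxygen. The other carbon next to the ring oxygen, C7, bears only hydrogen, as do C2 and C4 between them. The second partner, `C[N:9]=[O:1]`, is a nitroso compound with a methyl group on N9 and nothing on O1 besides the double bond to nitrogen.

The product `CC(=O)N[C@:5]12O[C@H:7]([CH:2]=[CH:4]1)[O:1][N:9]2C` shows what has to happen. C5-N9 forms, so the nitrogen ends up on the carbon that already holds the amide nitrogen, and C7-O1 forms at the unsubstituted end. Inside the old furan, C5-C4 drops to a single bond, C2-C7 drops to a single bond, and C4-C2 rises to a double bond. N9-O1 drops to a single bond. At the saddle point the reacting atoms form a ring of six atoms, and the approach is endo.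

How high is the climb to that saddle point, and how does the answer depend on the level that is asked? A convention comes before any energy: energies are given in electronic energy at B3LYP-D3(BJ)/def2-SVP in the gas phase, unless something else is named, and a barrier is counted from the separated molecules. The geometry's own level yields a 10.7 kcal/mol barrier in electronic energy above the separated molecules at B3LYP-D3(BJ)/def2-SVP in the gas phase. For the balance between the two sides, the same level has a reaction energy in electronic energy between the separate, relaxed molecules of the two sides at B3LYP-D3(BJ)/def2-SVP in the gas phase that comes to -4.9 kcal/mol.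

Now the other levels, as single points on those structures, beginning with the closest relatives by name. Leaving out the correction term, in electronic energy in the gas phase, the change from B3LYP-D3(BJ)/def2-SVP to B3LYP/def2-SVP//B3LYP-D3(BJ)/def2-SVP raises the barrier, counted from the separated molecules, by 6.9 kcal/mol. With the other small basis set, in electronic energy in the gas phase, the change from B3LYP-D3(BJ)/def2-SVP to B3LYP-D3(BJ)/6-31G(d)//B3LYP-D3(BJ)/def2-SVP moves the barrier, counted from the separated molecules, by 0.9 kcal/mol, which counts as about the same. Next in line, in electronic energy in the gas phase, the change from B3LYP-D3(BJ)/def2-SVP to PBE0-D3(BJ)/def2-SVP//B3LYP-D3(BJ)/def2-SVP lowers the barrier, counted from the separated molecules, by 3.0 kcal/mol. Then, in electronic energy in the gas phase, the change from B3LYP-D3(BJ)/def2-SVP to M06-2X/6-311+G(d,p)//B3LYP-D3(BJ)/def2-SVP raises the barrier, counted from the separated molecules, by 3.9 kcal/mol. Finally, in electronic energy in the gas phase, the change from B3LYP-D3(BJ)/def2-SVP to ωB97X-D/def2-TZVP//B3LYP-D3(BJ)/def2-SVP raises the barrier, counted from the separated molecules, by 6.2 kcal/mol. What do the barriers themselves look like side by side? For this addition, keeping the structures of the saddle point and of the minima on both sides as B3LYP-D3(BJ)/def2-SVP gave them, the barrier in electronic energy above the separated molecules in the gas phase is 10.7 kcal/mol at B3LYP-D3(BJ)/def2-SVP, 17.6 kcal/mol at B3LYP/def2-SVP, 9.8 kcal/mol at B3LYP-D3(BJ)/6-31G(d), 14.7 kcal/mol at M06-2X/6-311+G(d,p), 7.7 kcal/mol at PBE0-D3(BJ)/def2-SVP and 16.9 kcal/mol at ωB97X-D/def2-TZVP.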